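On seeing `n1cc(ccc1)[C@@H]([N:9](C1CCN(c2cccc(C#N)c2)CC1)CCC[CH2:8][Br:1])c1c(F)cc(Cl)cc1>>N#Cc1cc(ccc1)N1CCC(CC1)[N+:9]1([C@H](c2cnccc2)c2ccc(Cl)cc2F)[CH2:8]CCC1.[Br-:1]`, the forecaster thought at once of the lone pair on N9. The drawing shows a cyclisation in which an amine displaces bromide from its own chain. In the reactant, N9 carries three carbon groups: a carbon of the piperidine ring, the four-carbon chain with C8 and Br1 at its tail, and a carbon bearing a pyridine ring and a chlorofluorophenyl ring. The cationic product holds a new saturated ring of five atoms, and the other product is bromide. N9-C8 is the new bond, and C8-Br1 breaks.

The forecaster reasoned that the attack on C8 would come from the back as bromide left. It argued that the four-carbon tether should suit this ring closure. The forecaster judged charge separation to be the main difficulty. It reasoned that two neutral groups would become a cation and an anion in the gas phase, and that the energy should climb steeply. Only the pull of the departing bromide on the nascent ammonium centre was thought to offset this cost. It expected quaternization to press the groups on N9 together, and that should raise the barrier further. Bromide should be a good leaving group, and the forecaster reasoned that a trialkyl-type amine would be a good donor. The large framework should help to spread the charge. At the saddle point, the forecaster expected substantial stretching of C8-Br1 and a well-developed N9-C8 bond. It reasoned that N9-C8 would be longer there than in the product.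

The source of both energies and geometries is the neural network potential OrbMol v2. For the energies that come next, energies are gas-phase electronic energy, measured from the reactant-side minimum. The calculation arrives at a barrier that comes to 31.7 kcal/mol. The blind forecast of 25.0 kcal/mol for the barrier lies 6.7 kcal/mol under the calculated value. Beside that figure, this ring closure carries a reaction energy of 5.0 kcal/mol between the two end minima, the products lying together as an ion pair. The path began from a single starting conformer.

Now the two changing bonds. Bond orders are Wiberg values, taken from GFN2-xTB. The saddle point has N9-C8 with a bond order of 0.39 at the saddle and C8-Br1 with a bond order of 0.49. For the breaking bond, the optimised reactant has a C8-Br1 separation of 1.95 Å at the start of the path. The saddle point structure shows a C8-Br1 separation of 2.57 Å at the saddle. The forecast of 2.60 Å for C8-Br1 is 0.03 Å longer than the calculated value. The new bond has its reference in the product, with an N9-C8 length of 1.52 Å at the product end. In the computed saddle point, the same pair of atoms gives an N9-C8 length of 1.95 Å in the transition structure. The guess of 2.05 Å for N9-C8 is 0.10 Å longer than the calculated value. The potential was fitted to ωB97M-V/def2-TZVPD. The reaction energy is uphill only because nothing solvates the ions in the gas phase: in a polar solvent such a ring closure runs downhill, to the ammonium salt.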